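`Cc1cccc([C:3]#[N+:2][S-:5])c1.C[CH:9]=[CH2:6]>>Cc1cccc([C:3]2=[N:2][S:5][C@@H:9](C)[CH2:6]2)c1`

`Cc1cccc([C:3]#[N+:2][S-:5])c1.CO[CH:9]=[CH2:6]>>CO[C@@H:9]1[S:5][N:2]=[C:3](c2cccc(C)c2)[CH2:6]1`

Each of the two reactions drawn here, read from left to right, is a 1,3-dipolar cycloaddition of a nitrile sulfide to an alkene.

In the two reactions the nitrile sulfide is the same molecule: a chain of C3, N2 and S5, with C3 triply bonded to N2, a formal positive charge on N2 and a formal negative charge on S5. C3 carries a benzene ring with a methyl group meta to the point of attachment, and this ring is untouched in both members. The alkene carbons are labelled alike as well: C6 is the unsubstituted methylene end, and C9 is the substituted carbon, bearing one hydrogen. Two bonds form in each reaction, C3-C6 and S5-C9, and no bond is drawn as breaking. C6-C9, drawn double in the alkene, drops to a single bond, and C3-N2, drawn triple in the nitrile sulfide, is drawn double in the product. The one group that is changed sits on C9, an atom of a new bond. The alkene of the methyl member is propene, with a methyl group on C9; the alkene of the methoxy member is methyl vinyl ether, with a methoxy group on C9, bound through its oxygen. Each product is a five-membered ring holding one sulfur and one nitrogen atom. Its ring atoms run C3, N2, S5, C9, C6; the benzene ring remains on C3, and the methyl or methoxy group remains on C9, the ring carbon bonded to sulfur.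

Each structure is optimised at B3LYP-D3(BJ)/def2-SVP, and the harmonic frequencies are computed on it at the same level; the level and the medium stay the same throughout: B3LYP-D3(BJ)/def2-SVP, in the gas phase; both members' barriers are counted from the separated molecules; at 1.0 kcal/mol or less a gap counts as too close to call; to get the zero-point-corrected energy, the harmonic vibrations' zero-point energy is added to the electronic energy.

In electronic energy one finds a barrier of 5.2 kcal/mol for the methyl member and of 4.0 kcal/mol for the methoxy member; the gap is 1.2 kcal/mol, and the lower barrier is the methoxy member's.

In the zero-point-corrected energy the calculation gives 6.2 kcal/mol for the methyl member and 4.6 kcal/mol for the methoxy member; the methoxy member's is the lower by 1.6 kcal/mol.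

Between electronic energy and the zero-point-corrected energy the two barriers move by +1.0 kcal/mol (the methyl member) and +0.6 kcal/mol (the methoxy member); taken as the methoxy member's barrier less the methyl member's, the gap is -1.2 kcal/mol in electronic energy and -1.6 kcal/mol in the zero-point-corrected energy, a move of 0.4 kcal/mol.

Across 522 counted pairs of 364 reactions in this class, a single barrier moves by a median of 1.1 kcal/mol, the gap of a pair by a median of 0.1 kcal/mol, signs left aside; eight of ten gaps keep within 0.3 kcal/mol; of the 284 pairs whose gap is called in electronic energy, the order is kept in the zero-point-corrected energy by 270, turned round by none and too close to call for 14; the count holds this pair too.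

With a further pair of the class in view, the gap in the zero-point-corrected energy is usually found within 0.3 kcal/mol of the gap in electronic energy; a single barrier is another matter: its median move, 1.1 kcal/mol, is at least twice the gap's, 0.1 kcal/mol; the 0.3 kcal/mol comes from the spread of the gaps' moves and holds nothing of the error of the harmonic treatment.

Worked on this pair: a move of 0.4 kcal/mol, beyond the 0.3 kcal/mol that eight of ten keep; the methoxy member has the lower barrier in electronic energy and in the zero-point-corrected energy alike: the order holds.

How often such an estimate holds was counted on some computed cases of the class; for further cases it may hold less often.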